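In `[H]/[N:7]=[C:2](O)/[CH:10]=[CH:4]\[NH2:6].[H][H]>>O/[C:2]([NH2:7])=[CH:10]/[CH2:4][NH2:6]`, the bonds to be made are C4-Ha and N7-Hb, and the bond to be broken is Hb-Ha. The two atoms of the hydrogen molecule part company: Hb ends on the nitrogen N7 and Ha on the carbon C4. These two atoms are the ends of a chain that runs N7, C2, C10, C4. Along that chain the drawn structures show a shift of the double bonds: C2-N7 drops to a single bond, C2-C10 rises to a double bond and C4-C10 drops to a single bond. C2 carries a hydroxyl group on both sides of the arrow. At the saddle point, six of the seven named atoms form a ring, and a bond that changes only in its computed order lies outside it.

The saddle point and the minima on both sides were optimised at B3LYP-D3(BJ)/def2-SVP in the gas phase, and every other level in this discussion is a single point on those geometries. Two questions are open. How high is this saddle point at the level of its own geometry? And what number does it carry at each of the other levels, and by how much does that number differ?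

Energies are given in electronic energy at B3LYP-D3(BJ)/def2-SVP in the gas phase, unless something else is named, and a barrier is counted from the separated molecules. For the level of the geometry, the calculation gives a barrier of 37.5 kcal/mol in electronic energy above the separated molecules at B3LYP-D3(BJ)/def2-SVP in the gas phase.

The next single point on the same structures yields a barrier of 40.4 kcal/mol in electronic energy above the separated molecules at B3LYP/def2-SVP//B3LYP-D3(BJ)/def2-SVP in the gas phase. Set against B3LYP-D3(BJ)/def2-SVP, B3LYP/def2-SVP//B3LYP-D3(BJ)/def2-SVP raises the barrier, counted from the separated molecules, by 2.9 kcal/mol, both in electronic energy in the gas phase.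

The remaining level differs from the level of the geometry in both functional and basis set, and its single point comes to a barrier of 42.5 kcal/mol in electronic energy above the separated molecules at M06-2X/def2-TZVP//B3LYP-D3(BJ)/def2-SVP in the gas phase. Set against B3LYP-D3(BJ)/def2-SVP, M06-2X/def2-TZVP//B3LYP-D3(BJ)/def2-SVP raises the barrier, counted from the separated molecules, by 5.1 kcal/mol, both in electronic energy in the gas phase.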